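`C[Si](C)(C)[N:6]=[N+:2]=[N-:8].C/[CH:4]=[CH:5]/C=O>>C[Si](C)(C)[N:6]1[N:2]=[N:8][C@H:5](C=O)[C@H:4]1C`

`C[N:6]=[N+:2]=[N-:8].C/[CH:4]=[CH:5]/C=O>>C[N:6]1[N:2]=[N:8][C@H:5](C=O)[C@H:4]1C`

One class holds both reactions shown: taken from left to right as drawn, either one is a 1,3-dipolar cycloaddition of an azide to an alkene.

Same in both: the alkene partner, with a methyl on C4 and a formyl group on C5, and an azide chain N6, N2, N8 on the other left-hand molecule. Left-hand side of each reaction: two separate molecules, azide and alkene. Right-hand side: one molecule, with a five-membered ring of N6, N2, N8, C5 and C4. Two new bonds close that ring: N6-C4 forms, and N8-C5 forms. C4-C5 drops to a single bond, and N6-N2 drops to a single bond. No pair of atoms bonded on the left-hand side comes apart. The formal charges on N2 and N8 are gone, and the ring is drawn neutral. Now the one change of group. In the trimethylsilyl member, N6 carries a trimethylsilyl group, bonded through silicon; in the methyl member, N6 carries a methyl group, bonded through carbon. On the left-hand side this group sits on the azide end, N6, an atom whose bonds change. On the right-hand side it sits on the ring nitrogen N6, directly on one end of the new N6-C4 bond.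

One definition serves both members: right-hand side less left-hand side, taken between the separate, relaxed molecules of the two sides; which member has the lower, that is the more negative, reaction energy is said only for differences above 1.0 kcal/mol; only the kind of energy changes; level and medium stay B3LYP-D3(BJ)/def2-SVP and the gas phase; reactants and products keep the structures optimised at B3LYP-D3(BJ)/def2-SVP, where their harmonic frequencies are computed as well; in the free energies the temperature is 298.15 K and each molecule is an ideal gas at 1 atm; two molecules end as one in both reactions: translation and rotation are given up for vibration, a loss of entropy that the free energy counts and the electronic energy does not.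

In electronic energy, -17.3 kcal/mol is computed as the reaction energy of the trimethylsilyl member, -24.4 kcal/mol as that of the methyl member: the methyl member is lower in reaction energy by 7.1 kcal/mol.

In free energy the trimethylsilyl member shows a reaction energy of 0.1 kcal/mol, the methyl member one of -7.4 kcal/mol; the two differ by 7.5 kcal/mol, with the methyl member the lower.

Subtracting the trimethylsilyl member's reaction energy from the methyl member's gives the energy of a formal exchange: the methyl member's reaction forwards, the trimethylsilyl member's backwards.

The step from electronic energy to free energy changes the reaction energy of the trimethylsilyl member by +17.4 kcal/mol and that of the methyl member by +17.0 kcal/mol; the difference reads -7.1 kcal/mol in electronic energy and -7.5 kcal/mol in free energy and so changes by 0.4 kcal/mol.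

Within the class (490 counted pairs from 505 reactions), by size, reaction energies shift by 17.6 kcal/mol in the median and differences change by 0.4 kcal/mol; eight in ten differences change by no more than 0.7 kcal/mol; ranking is possible in electronic energy for 350 pairs: in free energy the ranking comes out the same in 320, opposite in 1, too close to call in 29; this pair is part of that count.

Given a further pair from this class, take the difference in free energy to be its value in electronic energy: within 0.7 kcal/mol of that value eight times out of ten; of the 350 ranked pairs the ranking survives in 320; single reaction energies are shifted at least twice as much, 17.6 kcal/mol against 0.4 kcal/mol in the median; whether the harmonic treatment is right in itself, these counts do not say.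

Held against that rule, this pair's difference changes by 0.4 kcal/mol, within the rule's 0.7 kcal/mol; the ranking is the same both times: the methyl member lies lower in electronic energy and in free energy.

How often such an estimate holds was counted on some computed cases of the class; for further cases it may hold less often.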